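The trimethylsilyl member: `C[Si](C)(C)/[CH:5]=[CH:7]/[CH2:9][SiH:2](C)C>>C[Si](C)(C)[C@H:5]([SiH:2](C)C)[CH:7]=[CH2:9]`

The isobutyl member: `CC(C)C/[CH:5]=[CH:7]/[CH2:9][SiH:2](C)C>>CC(C)C[C@H:5]([CH:7]=[CH2:9])[SiH:2](C)C`

Each of the two reactions drawn here, read from left to right, is a 1,3-silyl shift of an allylsilane.

One group separates the two structures: the trimethylsilyl member has a trimethylsilyl group on C5 where the isobutyl member has an isobutyl group. The rest of the two reactants is drawn alike. Each is an open-chain alkene, drawn trans, with the double bond between C5 and C7. C7 is bonded to the methylene carbon C9, and C9 carries the silicon atom Si2, which bears two methyl groups and one hydrogen. In both reactions Si2-C9 breaks and Si2-C5 forms, and the dimethylsilyl group ends up on the far end of the three-carbon unit. C7-C5 drops to a single bond and C9-C7 rises to a double bond. The changed group stands directly on a reacting atom: C5, the carbon that takes on the new bond to silicon. Each product has a terminal vinyl group, made of C7 and C9, attached to C5. C5 also holds a hydrogen, the dimethylsilyl group and the changed group. In the product of the trimethylsilyl member, C5 carries two silicon groups; in that of the isobutyl member, it carries one silicon group and the isobutyl group.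

Gaps of 1.0 kcal/mol or less are left uncalled; the two barriers have one kind of zero: the reactant at its lowest located minimum; electronic energy and the gas phase hold for every barrier here; the energies at both levels rest on the geometries optimised at B3LYP-D3(BJ)/def2-SVP.

The trimethylsilyl member comes to a barrier of 48.4 kcal/mol at B3LYP-D3(BJ)/def2-SVP, the isobutyl member to one of 51.3 kcal/mol; between the two lies a gap of 2.9 kcal/mol, the trimethylsilyl member being the lower.

For the trimethylsilyl member the barrier at ωB97M-V/def2-TZVP is 46.7 kcal/mol, for the isobutyl member it is 48.9 kcal/mol, a gap of 2.2 kcal/mol with the trimethylsilyl member as the lower.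

The change from B3LYP-D3(BJ)/def2-SVP to ωB97M-V/def2-TZVP moves the trimethylsilyl member's barrier by -1.7 kcal/mol and the isobutyl member's by -2.4 kcal/mol; taken as the isobutyl member's barrier less the trimethylsilyl member's, the gap is +2.9 kcal/mol at B3LYP-D3(BJ)/def2-SVP and +2.2 kcal/mol at ωB97M-V/def2-TZVP, a move of 0.7 kcal/mol.

Among 245 counted pairs that 186 reactions of the class form, the median size of a barrier's move is 0.8 kcal/mol, that of a gap's move 0.5 kcal/mol; 1.5 kcal/mol or less holds for eight of ten gaps; of the 158 pairs whose gap is called at B3LYP-D3(BJ)/def2-SVP, the order is kept at ωB97M-V/def2-TZVP by 135, turned round by none and too close to call for 23; the count holds this pair too.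

For a further pair of this class, the estimate of the gap at ωB97M-V/def2-TZVP is the gap at B3LYP-D3(BJ)/def2-SVP, to within 1.5 kcal/mol in eight cases of ten; the barriers themselves move somewhat further: 0.8 kcal/mol in the median against 0.5 kcal/mol, less than twice as far; these numbers are on the change of level alone, not on how true either level is.

For this pair the gap's move is 0.7 kcal/mol: within the 1.5 kcal/mol of eight in ten; the trimethylsilyl member has the lower barrier at B3LYP-D3(BJ)/def2-SVP and at ωB97M-V/def2-TZVP alike: the order holds.

How often such an estimate holds was counted on some computed cases of the class; for further cases it may hold less often.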